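`[CH:3]#[N+:7][NH-:5].C[C:1](C1CC1)=[CH2:8]`

Two bonds have to be made in this step, C3-C1 and N5-C8, and as drawn none has to be broken. The reaction is `[CH:3]#[N+:7][NH-:5].C[C:1](C1CC1)=[CH2:8]>>C[C@:1]1(C2CC2)[CH:3]=[N:7][NH:5][CH2:8]1`. One partner, `[CH:3]#[N+:7][NH-:5]`, is a chain of three heavy atoms: C3 is a terminal carbon bearing one hydrogen, N7 in the middle carries the formal positive charge, and N5 at the other end carries the formal negative charge and one hydrogen. The other partner, `C[C:1](C1CC1)=[CH2:8]`, is an alkene in which C1 bears a methyl group and a cyclopropyl group, while C8 is an unsubstituted methylene end. The carbon terminus of the chain bonds to the substituted alkene carbon, and the nitrogen terminus to the methylene end. In the drawn structures C3-N7 goes from a triple bond to a double bond, and C1-C8 drops to a single bond. The product `C[C@:1]1(C2CC2)[CH:3]=[N:7][NH:5][CH2:8]1` holds a newly closed ring beside the untouched cyclopropane, and C1 is now a quaternary stereocentre. At the saddle point the reacting atoms C1, C3, N7, N5 and C8 form a ring of five atoms.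

The structures tell which atoms join; they leave the energies open. How high is the barrier, and how does the number depend on the level at which the energy is evaluated? The saddle point and the minima on both sides were optimised at one level only, and every other level enters as a single point on those structures. The convention for what comes next is this: the level is B3LYP-D3(BJ)/def2-SVP in the gas phase and the energies are given in electronic energy, unless something else is named; a barrier is counted from the separated molecules. For the geometry's own level the calculation finds a barrier in electronic energy above the separated molecules at B3LYP-D3(BJ)/def2-SVP in the gas phase that comes to 7.6 kcal/mol, and beside it stands a reaction energy in electronic energy between the separate, relaxed molecules of the two sides at B3LYP-D3(BJ)/def2-SVP in the gas phase that comes to -60.4 kcal/mol.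

What do the two other levels make of the same structures? The first of them yields a barrier in electronic energy above the separated molecules at M06-2X/6-311+G(d,p)//B3LYP-D3(BJ)/def2-SVP in the gas phase that comes to 10.0 kcal/mol. As for the shift, set against B3LYP-D3(BJ)/def2-SVP, M06-2X/6-311+G(d,p)//B3LYP-D3(BJ)/def2-SVP raises the barrier, counted from the separated molecules, by 2.3 kcal/mol, both in electronic energy in the gas phase. Its value for the overall change is a reaction energy in electronic energy between the separate, relaxed molecules of the two sides at M06-2X/6-311+G(d,p)//B3LYP-D3(BJ)/def2-SVP in the gas phase that comes to -66.2 kcal/mol. The remaining level returns a barrier in electronic energy above the separated molecules at ωB97M-V/def2-TZVP//B3LYP-D3(BJ)/def2-SVP in the gas phase that comes to 11.0 kcal/mol, with a reaction energy in electronic energy between the separate, relaxed molecules of the two sides at ωB97M-V/def2-TZVP//B3LYP-D3(BJ)/def2-SVP in the gas phase that comes to -65.8 kcal/mol. Set against B3LYP-D3(BJ)/def2-SVP, ωB97M-V/def2-TZVP//B3LYP-D3(BJ)/def2-SVP raises the barrier, counted from the separated molecules, by 3.3 kcal/mol, both in electronic energy in the gas phase.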